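In `[N-:1]=[N+:7]=[O:5].C[C:6](C)=[CH:8]OC(F)(F)F>>C[C:6]1(C)[O:5][N:7]=[N:1][C@@H:8]1OC(F)(F)F`, two methyl groups sit on C6 of the alkene, while C8, the other alkene carbon, carries one hydrogen and an oxygen that bears a trifluoromethyl group. The step drawn here, read from left to right, is a 1,3-dipolar cycloaddition of nitrous oxide to an alkene. Nitrous oxide is drawn as a chain of three atoms: N1 at one end with a formal negative charge, N7 in the middle with a formal positive charge, and O5 at the other end with no formal charge. Each end of this chain finds its partner at a different alkene carbon: O5-C6 forms at the carbon with the two methyl groups, and N1-C8 forms at the carbon with the hydrogen. C6-C8 drops to a single bond, and O5-N7 drops to a single bond. The product is neutral and has a new ring of five atoms, in which C6 now bears O5 and C8 now bears N1. C8 is drawn as a stereocentre with one defined configuration. Geometries from B3LYP-D3(BJ)/def2-SVP; on them electronic energies in the gas phase, barriers from the separated molecules. From B3LYP/def2-SVP to B3LYP-D3(BJ)/def2-SVP this step's barrier goes from 32.0 kcal/mol to 26.2 kcal/mol: by -5.8 kcal/mol. The moves of 284 steps computed alike in its class have the median -5.6 kcal/mol; eight of ten are found in the span from -6.5 kcal/mol to -4.7 kcal/mol: this step lies inside that span. The class's median added to the barrier at B3LYP/def2-SVP estimates the barrier at B3LYP-D3(BJ)/def2-SVP for a next step computed alike, 0.9 kcal/mol being the allowance: the sum lay that near in eight of ten or more of the steps counted. Before anything is added, this step's two barriers stand 5.8 kcal/mol apart; the sum comes to 26.4 kcal/mol with the median, 0.2 kcal/mol away: within the allowance. The 284 steps counted include this step.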